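In `C[Si](C)(C)C/[C:9](=[N:4]\C)[N:3]=[N+:1]=[N-:8]>>C[Si](C)(C)C[c:9]1[n:4](C)[n:8][n:1][n:3]1`, C9 bears two nitrogens and a trimethylsilylmethyl group, whose methylene carbon separates the silicon from the reacting atoms. N4 is joined to C9 by a double bond and carries a methyl group. N3, also on C9, heads the azide chain N3, N1, N8, with a formal positive charge on N1 and a formal negative charge on N8. N8 and N4 are the ends of the five-atom chain N8, N1, N3, C9, N4, so joining them closes a ring. One bond forms, N4-N8. In the drawn product, N4-C9 and N3-N1 drop to single bonds and C9-N3 gains double-bond character. The ring of the product holds five atoms, with the methyl group on N4 and the trimethylsilylmethyl group on C9. The step drawn here, read from left to right, is an azide-tetrazole ring closure.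

The saddle point and the minima on both sides were optimised at B3LYP-D3(BJ)/def2-SVP, and every other level below is a single point on those geometries. How high is the barrier at the level of the geometry, and what is the reaction energy? How far do both numbers differ at the other levels? For the energies below, barriers are counted from the reactant at its lowest located minimum; unless something else is named they are given in electronic energy, in the gas phase, at B3LYP-D3(BJ)/def2-SVP. The step has a 13.1 kcal/mol barrier in electronic energy above the reactant at its lowest located minimum at B3LYP-D3(BJ)/def2-SVP in the gas phase. The calculation finds a reaction energy in electronic energy between the separate, relaxed molecules of the two sides at B3LYP-D3(BJ)/def2-SVP in the gas phase that comes to -16.6 kcal/mol.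

The single points begin with the level that keeps the basis set of the geometry's own level and carries no dispersion correction. This single point yields a 13.8 kcal/mol barrier in electronic energy above the reactant at its lowest located minimum at B3LYP/def2-SVP//B3LYP-D3(BJ)/def2-SVP in the gas phase. Beside it stands a reaction energy in electronic energy between the separate, relaxed molecules of the two sides at B3LYP/def2-SVP//B3LYP-D3(BJ)/def2-SVP in the gas phase that comes to -16.4 kcal/mol. In electronic energy in the gas phase, the change from B3LYP-D3(BJ)/def2-SVP to B3LYP/def2-SVP//B3LYP-D3(BJ)/def2-SVP moves the barrier, counted from the reactant at its lowest located minimum, by 0.6 kcal/mol, which counts as about the same.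

A change of basis set comes next. Here the step has a 12.1 kcal/mol barrier in electronic energy above the reactant at its lowest located minimum at B3LYP/6-31G(d)//B3LYP-D3(BJ)/def2-SVP in the gas phase. The two sides are separated by a reaction energy in electronic energy between the separate, relaxed molecules of the two sides at B3LYP/6-31G(d)//B3LYP-D3(BJ)/def2-SVP in the gas phase that comes to -19.3 kcal/mol. In electronic energy in the gas phase, the change from B3LYP-D3(BJ)/def2-SVP to B3LYP/6-31G(d)//B3LYP-D3(BJ)/def2-SVP lowers the barrier, counted from the reactant at its lowest located minimum, by 1.1 kcal/mol.

Then comes another functional, with a dispersion correction and the original basis set. The saddle point now gives a 13.6 kcal/mol barrier in electronic energy above the reactant at its lowest located minimum at PBE0-D3(BJ)/def2-SVP//B3LYP-D3(BJ)/def2-SVP in the gas phase. Its companion number is a reaction energy in electronic energy between the separate, relaxed molecules of the two sides at PBE0-D3(BJ)/def2-SVP//B3LYP-D3(BJ)/def2-SVP in the gas phase that comes to -21.7 kcal/mol. In electronic energy in the gas phase, the change from B3LYP-D3(BJ)/def2-SVP to PBE0-D3(BJ)/def2-SVP//B3LYP-D3(BJ)/def2-SVP moves the barrier, counted from the reactant at its lowest located minimum, by 0.5 kcal/mol, which counts as about the same.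

The final two levels share a further basis set, each with a functional of its own. One of them yields a 16.7 kcal/mol barrier in electronic energy above the reactant at its lowest located minimum at M06-2X/def2-TZVP//B3LYP-D3(BJ)/def2-SVP in the gas phase. With it comes a reaction energy in electronic energy between the separate, relaxed molecules of the two sides at M06-2X/def2-TZVP//B3LYP-D3(BJ)/def2-SVP in the gas phase that comes to -19.6 kcal/mol. In electronic energy in the gas phase, the change from B3LYP-D3(BJ)/def2-SVP to M06-2X/def2-TZVP//B3LYP-D3(BJ)/def2-SVP raises the barrier, counted from the reactant at its lowest located minimum, by 3.6 kcal/mol. The other yields a 15.1 kcal/mol barrier in electronic energy above the reactant at its lowest located minimum at ωB97X-D/def2-TZVP//B3LYP-D3(BJ)/def2-SVP in the gas phase. With it comes a reaction energy in electronic energy between the separate, relaxed molecules of the two sides at ωB97X-D/def2-TZVP//B3LYP-D3(BJ)/def2-SVP in the gas phase that comes to -21.1 kcal/mol. In electronic energy in the gas phase, the change from B3LYP-D3(BJ)/def2-SVP to ωB97X-D/def2-TZVP//B3LYP-D3(BJ)/def2-SVP raises the barrier, counted from the reactant at its lowest located minimum, by 2.0 kcal/mol.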